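`C[C@H:8]1[CH:7]=[CH:2][CH2:6][N:1]=[N:4]1>>C/[CH:8]=[CH:7]/[CH:2]=[CH2:6].[N:1]#[N:4]`

`Fc1ccc([C@@H:8]2[CH:7]=[CH:2][CH2:6][N:1]=[N:4]2)cc1>>Fc1ccc(/[CH:8]=[CH:7]/[CH:2]=[CH2:6])cc1.[N:1]#[N:4]`

The pair shown is made of two reactions of a single class: each time, from left to right as drawn, a retro-Diels-Alder loss of dinitrogen from a 3,6-dihydropyridazine to a diene.

Both members have on the left-hand side a single six-membered ring of four carbon atoms and two adjacent nitrogen atoms. The ring runs C8, C7, C2, C6, N1, N4 and back to C8, with double bonds at C7-C2 and N1-N4. On the right-hand side of both stand two separate molecules: an open-chain diene with its carbons in the order C8, C7, C2, C6, and dinitrogen, made of N1 and N4. Two bonds break in each reaction, C8-N4 and C6-N1, and these are the two links between the carbon atoms and the nitrogen pair. C8-C7 rises to a double bond, C2-C6 rises to a double bond, C7-C2 drops to a single bond, and N1-N4 rises to a triple bond. The one group that is changed is the substituent on C8: a methyl group in the methyl member, a 4-fluorophenyl group in the 4-fluorophenyl member. On the left-hand side it sits on C8, an atom whose bonds change, and on the right-hand side it sits on C8 again, at one end of the diene. The fluorine atom stands para on its benzene ring, further off.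

Lower means further towards the negative; at 1.0 kcal/mol or less apart, two reaction energies are too close to call; structures are not part of the comparison: reactants and products are those of B3LYP-D3(BJ)/def2-SVP, and so are the harmonic frequencies; a reaction energy is, for both members, the difference between the separate, relaxed molecules of the two sides, left-hand side subtracted from right-hand side; only the kind of energy changes; level and medium stay B3LYP-D3(BJ)/def2-SVP and the gas phase; zero-point correction means adding, for each molecule, the energy that its harmonic vibrations keep at absolute zero. In electronic energy, -33.0 kcal/mol is computed as the reaction energy of the methyl member, -37.8 kcal/mol as that of the 4-fluorophenyl member; the 4-fluorophenyl member's reaction energy is the lower of the two, by 4.8 kcal/mol. The reaction energies in the zero-point-corrected energy are -37.3 kcal/mol (the methyl member) and -41.9 kcal/mol (the 4-fluorophenyl member): the 4-fluorophenyl member is lower in reaction energy by 4.6 kcal/mol. Run the 4-fluorophenyl member's reaction forwards and the methyl member's backwards, on paper: the energy of that exchange is the 4-fluorophenyl member's reaction energy less the methyl member's. The step from electronic energy to the zero-point-corrected energy changes the reaction energy of the methyl member by -4.3 kcal/mol and that of the 4-fluorophenyl member by -4.1 kcal/mol; the difference between the two changes by 0.2 kcal/mol, from -4.8 kcal/mol to -4.6 kcal/mol. Within the class (315 counted pairs from 253 reactions), signs aside, the median is 4.0 kcal/mol for a reaction energy's shift and 0.2 kcal/mol for a difference's change, and 0.4 kcal/mol bounds the change in eight pairs out of ten; a lower member is named in electronic energy in 240 pairs; in the zero-point-corrected energy that member stays lower in 230, gives way in none, and the call is too close in 10; the pairs counted for the class include this pair. Looking ahead to the next pair of this class, no correction is applied: the difference in electronic energy is taken over in the zero-point-corrected energy, and eight times out of ten that misses by 0.4 kcal/mol or less; the lower member stays the lower in 230 of 240 pairs that can be ranked; for a single reaction energy the median shift is 4.0 kcal/mol: at least twice a difference's 0.2 kcal/mol; the accuracy of the harmonic treatment is not what these counts test. This pair: a change of 0.2 kcal/mol in the difference, within the 0.4 kcal/mol that covers eight pairs in ten; the ranking is the same both times: the 4-fluorophenyl member lies lower in electronic energy and in the zero-point-corrected energy.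

How often such an estimate holds was counted on some computed cases of the class; for further cases it may hold less often.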